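A: The forecaster saw the structures of one step, `CCOC(=O)[C:1]1=[CH:9][C@@H:4]2[C:5](C(F)(F)F)=[CH:7][C@H:3]1[C:10](=O)[O:2]2>>O=[C:10]=[O:2].CCOC(=O)[c:1]1[cH:3][cH:7][c:5](C(F)(F)F)[cH:4][cH:9]1`, along with the bonds that change, the level and the medium, and it saw no number of the calculation.

B: What can anyone read off that drawing?

A: The reactant holds a six-membered carbon ring made of C1, C9, C4, C5, C7 and C3. Two double bonds are drawn in that ring, C1-C9 and C7-C5. The ester group stands on C1 and the trifluoromethyl group on C5. A bridge of two atoms spans the ring from C3 to C4: C10, which carries a carbonyl oxygen, and O2.

B: And on the right-hand side?

A: Two bonds break, C3-C10 and C4-O2. The bridge leaves as carbon dioxide, so O2-C10 rises to a double bond. The six carbon atoms stay in one ring, now a benzene ring that still bears both groups. As drawn, from left to right, this step is a retro-Diels-Alder loss of carbon dioxide from the bicyclic adduct of a 2-pyrone and an alkyne.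

B: Where did the forecaster go from those structures?

A: The forecaster reasoned that the driving force would be very large. It expected the benzene ring and carbon dioxide both to favour the products. The transition state should therefore lie early, with both breaking bonds stretched only in part. The forecaster reasoned that a strongly exothermic step should have a moderate barrier.

B: Did it treat the two breaking bonds alike?

A: The forecaster thought the carbon-oxygen bond would be the more polar one. It expected O2 to be able to carry negative charge while carbon dioxide forms. It judged the carbon-carbon bond to be stiffer and less polarizable. The forecaster concluded that C3-C10 would be the longer of the two at the transition state.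

B: Then take the carbon-carbon bond from the optimised structures.

A: The reactant has C3-C10 at 1.55 Å at the reactant end of the path. The optimised structure of the saddle region has C3-C10 at 1.77 Å at the transition state. The forecast of 2.20 Å for C3-C10 is 0.43 Å longer than the calculated value.

B: And the bond to oxygen?

A: The reactant has C4-O2 at 1.46 Å at the reactant end of the path, and the calculation locates C4-O2 at 1.91 Å at the transition state. The forecast of 2.00 Å for C4-O2 is 0.09 Å longer than the calculated value and counts as a hit. The forecast that C3-C10 would be the longer of the two at the transition state does not hold: C4-O2 is the longer.

B: How high is the step?

A: The level is ωB97M-V/def2-TZVP//B3LYP-D3(BJ)/def2-SVP in the gas phase and the energies are given in enthalpy, unless something else is named; a barrier is counted from the reactant at its lowest located minimum. Across the functionals the calculation gives one climb for each: keeping the structures of the saddle point and of the minima on both sides as B3LYP-D3(BJ)/def2-SVP gave them, the barrier in enthalpy above the reactant at its lowest located minimum in the gas phase is 13.9 kcal/mol at B3LYP-D3(BJ)/def2-SVP, 13.6 kcal/mol at B3LYP/6-31G(d), 19.9 kcal/mol at M06-2X/6-31G(d), 17.5 kcal/mol at PBE0-D3(BJ)/def2-SVP and 18.7 kcal/mol at ωB97M-V/def2-TZVP. The blind forecast of 27.0 kcal/mol for the barrier in enthalpy above the reactant at its lowest located minimum at ωB97M-V/def2-TZVP//B3LYP-D3(BJ)/def2-SVP in the gas phase lies 8.3 kcal/mol over the calculated value.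

B: Does a continuum medium move that climb?

A: Going from the gas phase to the SMD (solvation model based on density) continuum model of toluene at B3LYP-D3(BJ)/def2-SVP, in electronic energy, moves the barrier, counted from the reactant at its lowest located minimum, by 0.1 kcal/mol, which counts as about the same. For the polar medium, going from the gas phase to the SMD (solvation model based on density) continuum model of acetonitrile at B3LYP-D3(BJ)/def2-SVP, in electronic energy, moves the barrier, counted from the reactant at its lowest located minimum, by 0.3 kcal/mol, which counts as about the same.

B: What does the whole step release?

A: The calculation arrives at a reaction energy of -46.3 kcal/mol in enthalpy between the separate, relaxed molecules of the two sides at ωB97M-V/def2-TZVP//B3LYP-D3(BJ)/def2-SVP in the gas phase.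

B: What is the form of the path between the two ends?

A: The path runs in one stage.

B: Then look inside the structure at the top of that path.

A: The bond orders are of Wiberg's kind, in the IAO basis and the charges are IAO charges, at B3LYP-D3(BJ)/def2-SVP. The two breaking bonds appear as C3-C10 with a bond order of 0.62 at the transition state and C4-O2 with a bond order of 0.46. In the departing unit the structure has O2-C10 with a bond order of 1.41.

B: And the ring?

A: The two bonds drawn double in the reactant appear as C7-C5 with a bond order of 1.65 and C1-C9 with a bond order of 1.64. Around C3 the ring has C3-C7 with a bond order of 1.12 and C3-C1 with a bond order of 1.09. Around C4 it has C5-C4 with a bond order of 1.14 and C4-C9 with a bond order of 1.17.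

B: How far have the breaking bonds come on the way to the products?

A: C3-C10 has covered 31% of the way to its product bond order, and C4-O2 has covered 48% of the way to its product bond order. The two breaking bonds have made 40% of their change in bond order on average, with a synchronicity of 0.78 at the transition state. The blind forecast that the transition state would be early holds: the transition state is early.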